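I start with the drawn structures. The nitrile oxide `CC[C:5]#[N+:2][O-:8]` carries an ethyl group on C5, then N2, then O8 with the formal negative charge. The alkene `[CH2:1]=[C:6](CO)C(=O)OC` has a bare methylene end, C1. Its other end, C6, holds both the ester group and the hydroxymethyl group. C5-C1 forms and O8-C6 forms in the same step. That closes a ring of five atoms, with C6 as a carbon bearing four different neighbours in `CC[C:5]1=[N:2][O:8][C@:6](CO)(C(=O)OC)[CH2:1]1`. C1-C6 drops to a single bond, and C5-N2 drops from a triple to a double bond.

How high is the climb? The forecaster reasoned that the ester group should make the alkene react readily with the dipole. It thought that the fully substituted C6 would add some cost to the barrier. For a gas-phase electronic energy without corrections the forecaster expected a value within the usual range for nitrile oxide additions. The forecaster argued that trading a pi bond and the dipole for two new sigma bonds should release much energy.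

Now I need a convention: barriers are counted from the separated molecules; unless something else is named they are given in electronic energy, in the gas phase, at ωB97M-V/def2-TZVP//B3LYP-D3(BJ)/def2-SVP. For the saddle point I commit to a barrier of 10.1 kcal/mol in electronic energy above the separated molecules at ωB97M-V/def2-TZVP//B3LYP-D3(BJ)/def2-SVP in the gas phase. On the climb, the blind forecast of 13.0 kcal/mol for the barrier in electronic energy above the separated molecules at ωB97M-V/def2-TZVP//B3LYP-D3(BJ)/def2-SVP in the gas phase was 2.9 kcal/mol too high. The other side of the step shows a reaction energy of -49.7 kcal/mol in electronic energy between the separate, relaxed molecules of the two sides at ωB97M-V/def2-TZVP//B3LYP-D3(BJ)/def2-SVP in the gas phase. The blind forecast of -45.0 kcal/mol for the reaction energy in electronic energy between the separate, relaxed molecules of the two sides at ωB97M-V/def2-TZVP//B3LYP-D3(BJ)/def2-SVP in the gas phase was 4.7 kcal/mol too high.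

Next I go through the kinds of energy. With vibrations at rest counted, going from electronic energy to electronic energy with zero-point energy at B3LYP-D3(BJ)/def2-SVP in the gas phase moves the barrier, counted from the separated molecules, by 0.7 kcal/mol, which counts as about the same. The enthalpy of activation is the gap between saddle point and starting molecules once zero-point and thermal energy and the pressure-volume term are added to the electronic energy. Here, going from electronic energy to enthalpy at B3LYP-D3(BJ)/def2-SVP in the gas phase moves the barrier, counted from the separated molecules, by 0.4 kcal/mol, which counts as about the same. Then comes a barrier of 23.3 kcal/mol in free energy (harmonic, 1 atm) above the separated molecules at ωB97M-V/def2-TZVP//B3LYP-D3(BJ)/def2-SVP in the gas phase. Treating the low modes differently yields a barrier of 24.2 kcal/mol in free energy (low modes after Grimme, 1 atm) above the separated molecules at ωB97M-V/def2-TZVP//B3LYP-D3(BJ)/def2-SVP in the gas phase. Changing the standard state as well leaves a barrier of 22.3 kcal/mol in free energy (low modes after Grimme, 1 M) above the separated molecules at ωB97M-V/def2-TZVP//B3LYP-D3(BJ)/def2-SVP in the gas phase.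

Last, I keep the geometries and swap the level: the barrier in electronic energy above the separated molecules in the gas phase, always with the saddle point and the minima on both sides as optimised at B3LYP-D3(BJ)/def2-SVP, comes to 4.9 kcal/mol at B3LYP-D3(BJ)/def2-SVP, 9.2 kcal/mol at M06-2X/6-31G(d), 5.1 kcal/mol at PBE0-D3(BJ)/def2-SVP and 10.1 kcal/mol at ωB97M-V/def2-TZVP. I note the shifts too. First, set against B3LYP-D3(BJ)/def2-SVP, M06-2X/6-31G(d)//B3LYP-D3(BJ)/def2-SVP raises the barrier, counted from the separated molecules, by 4.2 kcal/mol, both in electronic energy in the gas phase. Second, set against B3LYP-D3(BJ)/def2-SVP, PBE0-D3(BJ)/def2-SVP//B3LYP-D3(BJ)/def2-SVP moves the barrier, counted from the separated molecules, by 0.2 kcal/mol, which counts as about the same, both in electronic energy in the gas phase.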